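`CC[c:3]1o[cH:6][cH:7][cH:8]1.N#C/[CH:4]=[CH:9]/C#N`

What does exchanging the ethyl group on C3 for a methylthio group do to the addition of `N#C/[CH:4]=[CH:9]/C#N` across the five-membered ring?

The single change sits on C3: `CC[c:3]1[cH:8][cH:7][cH:6]o1` carries an ethyl group there and `CS[c:3]1[cH:8][cH:7][cH:6]o1` a methylthio group. Nothing else differs. C3 and C6 flank the ring oxygen, and C4 and C9 are the two alkene carbons of the partner, each bearing a cyano group. Two bonds form, C3-C4 and C6-C9, which gives the bridged products `CC[C@@:3]12[CH:8]=[CH:7][C@@H:6](O1)[C@H:9](C#N)[C@H:4]2C#N` and `CS[C@:3]12[CH:8]=[CH:7][C@H:6](O1)[C@@H:9](C#N)[C@@H:4]2C#N`. In the same step C8-C7 rises to a double bond, while C3-C8, C7-C6 and C4-C9 drop to single bonds. The varied group therefore stands directly on an atom that gains a bond. What does this do to the barrier? What happens at the transition state of each member?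

For the energies, energies are given in electronic energy at ωB97M-V/def2-TZVP//B3LYP-D3(BJ)/def2-SVP in the gas phase, unless something else is named, and a barrier is counted from the separated molecules. In the calculation, from the ethyl member to the methylthio member the barrier in electronic energy above the separated molecules at ωB97M-V/def2-TZVP//B3LYP-D3(BJ)/def2-SVP in the gas phase goes up by 2.1 kcal/mol, from 12.7 kcal/mol to 14.8 kcal/mol. Beside this stands a second pair of barriers: the barrier in electronic energy above the separated molecules at B3LYP-D3(BJ)/def2-SVP in the gas phase for the ethyl member, 10.8 kcal/mol, and that for the methylthio member, 10.5 kcal/mol, are about the same.

Now the transition states, where the reacting atoms C3, C4, C9, C6, C7 and C8 form a ring of six atoms. The charges are IAO charges and the bond orders are of Wiberg's kind, in the IAO basis, at B3LYP-D3(BJ)/def2-SVP. As for its place on the path, the transition state is central in both members. The group stands on C3. The bond to ask about now is C3-C4: how far has it come in each member? Here the share of its change in bond order that C3-C4 has made at the transition state of the ethyl member, 40%, is larger than that at the transition state of the methylthio member, 27%. And C6-C9, whose ring atom C6 is joined to C3 through the oxygen? For this bond, the share of its change in bond order that C6-C9 has made at the transition state of the methylthio member, 65%, is larger than that at the transition state of the ethyl member, 55%. Within one member the two bonds can be set against each other: at the transition state of the methylthio member, C6-C9 is further along than C3-C4.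

How do the products stand against the separate reactants? The reaction energy in electronic energy between the separate, relaxed molecules of the two sides at ωB97M-V/def2-TZVP//B3LYP-D3(BJ)/def2-SVP in the gas phase for the methylthio member, -14.5 kcal/mol, is higher than that for the ethyl member, -16.8 kcal/mol.

Charge on the reacting atoms comes next, beginning with the atom that bears the group. On this carbon, the charge on C3 at the transition state of the methylthio member, 0.10 e, is more negative than that at the transition state of the ethyl member, 0.24 e. At the other ring carbon that gains a bond, the charge on C6 at the transition state of the ethyl member, 0.07 e, and that at the transition state of the methylthio member, 0.07 e, are about the same. At the alkene carbon bonding to C3, the charge on C4 at the transition state of the methylthio member, -0.26 e, is more negative than that at the transition state of the ethyl member, -0.22 e.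

Does the charge on C4 go along with the barrier in this pair?

In this pair the lower barrier in electronic energy above the separated molecules at ωB97M-V/def2-TZVP//B3LYP-D3(BJ)/def2-SVP in the gas phase goes with the less negative charge on C4 at the transition state.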